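I start with the bonds. In `FC(F)(F)c1cc[c:9]([S@+:2]([CH2-:5])[CH2:7][CH3:4])cc1>>FC(F)(F)c1cc[c:9]([S:2][CH3:5])cc1.[CH2:7]=[CH2:4]` I have one bond to make and two to break: H4-C5 forms, H4-C4 breaks, C7-S2 breaks.

Now I read the left side. S2 carries a formal positive charge and holds three carbons: C5, C7 and C9. C5 is the ylide carbon and carries the formal negative charge. C9 belongs to the benzene ring, and the trifluoromethyl group stands para to it. C7 and C4 make up the ethyl group. H4 is bonded to C4, the methyl end of that group.

Now the right side. The former H4 is bonded to C5, so C5 is a methyl carbon on S2. S2 keeps C5 and C9 and has parted from C7. C7 and C4 leave as the alkene, and C4-C7 rises to a double bond. Both formal charges are gone. The ring and the trifluoromethyl group stand on both sides of the arrow as they were.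

As drawn, from left to right, this step is an alpha',beta elimination of a free sulfonium ylide over five centres, the ylide carbon taking the beta hydrogen, giving an alkene and a sulfide.

I want to follow this along the path, and for that I need energies and bond orders. The level is B3LYP-D3(BJ)/def2-SVP in the gas phase, the energies are given in electronic energy and a barrier is counted from the minimum at the reactant end of the path, unless something else is named. Charges are IAO charges and bond orders are Wiberg bond orders in the IAO basis.

I look at H4 and its two carbons, C4 and C5, and at C7-S2. 25% into the stretch of the path in which the bonds change, the electronic energy at B3LYP-D3(BJ)/def2-SVP in the gas phase stands at 7.1 kcal/mol above the minimum at the reactant end of the path; H4-C5 is 2.30 Å long (bond order 0.05), H4-C4 is 1.11 Å long (0.90), C7-S2 is 2.00 Å long (0.68).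

Now the top of the climb. Where does the transition state lie? 58% of the stretch of the path in which the bonds change lies before the transition state. How high does it stand? In the calculation the climb comes out as a 12.1 kcal/mol barrier above the minimum at the reactant end of the path, in electronic energy at B3LYP-D3(BJ)/def2-SVP in the gas phase. Beside it stands a 20.6 kcal/mol barrier above the minimum at the reactant end of the path, in electronic energy at ωB97M-V/def2-TZVP//B3LYP-D3(BJ)/def2-SVP in the gas phase. How far have the bonds come at that point? Judged by how far the bond changes have come at the transition state, 34% on average (under 40% early, over 60% late), the transition state is early; the per cent of the stretch says where it lies on the way, which is another measure.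

H4 has two bonds to deal with, H4-C4 and H4-C5. Do they change together or one after the other? Along the path H4-C4 and H4-C5 change together. And which of the two has come further at the transition state? At the transition state, H4-C4 and H4-C5 are about equally far along.

I turn to C7-S2. How does it stand against H4-C5 at the transition state? At the transition state, H4-C5 is less advanced than C7-S2. Where is each of these two half changed? H4-C5 is half changed at 65% of the stretch of the path in which the bonds change, and C7-S2 is half changed at 59% of that stretch.

I return to the same atoms, H4, C4 and C5, and to C7-S2. 98% into the stretch of the path in which the bonds change, the electronic energy at B3LYP-D3(BJ)/def2-SVP in the gas phase stands at 22.9 kcal/mol below the minimum at the reactant end of the path; H4-C5 is 1.10 Å long (bond order 0.91), H4-C4 is 2.08 Å long (0.04), C7-S2 is 2.63 Å long (0.09). The point at 98% of that stretch is not the path's end: its energy stands 12.2 kcal/mol above the minimum at the product end of the path. The calculation gives a reaction energy of -35.1 kcal/mol between the minima at the two ends of the path, in electronic energy at B3LYP-D3(BJ)/def2-SVP in the gas phase.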